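Reading the drawing, I start with what sits on the atoms that react: `[CH:8]#[N+:1][NH-:4].CCO[C:3](C)=[CH2:5]>>CCO[C@@:3]1(C)[CH:8]=[N:1][NH:4][CH2:5]1`. As drawn, from left to right, this step is a 1,3-dipolar cycloaddition of a nitrile imine to an alkene. On the nitrile imine, C8 carries one hydrogen and a triple bond to N1, which has a formal plus charge, and N4 carries one hydrogen and a formal minus charge. On the alkene, C3 carries an ethoxy group and a methyl group, and C5 is a methylene end with two hydrogens. C8-C3 forms between the carbon of the nitrile imine and the substituted alkene carbon, and N4-C5 forms between the end nitrogen and the methylene end. C3-C5 drops to a single bond, and C8-N1 is drawn as a double bond in the product. The product has a new five-membered ring with no formal charges, and C3 is now a ring stereocentre bearing the ethoxy and methyl groups. Barriers from the separated molecules, in electronic energy, in the gas phase, on geometries optimised at B3LYP-D3(BJ)/def2-SVP. Between B3LYP/def2-SVP and B3LYP-D3(BJ)/def2-SVP this step's barrier moves by -7.8 kcal/mol: from 19.4 kcal/mol to 11.6 kcal/mol. Of its class 175 steps are computed alike: for them that move has a median of -6.6 kcal/mol, and eight of ten lie between -8.0 kcal/mol and -5.7 kcal/mol: this step lies inside that span. Take the barrier at B3LYP/def2-SVP of a next step computed alike and add the median of its class; the barrier at B3LYP-D3(BJ)/def2-SVP should lie within 1.4 kcal/mol of that: eight of ten or more of the counted steps lay inside. With nothing added this step's barriers at B3LYP/def2-SVP and at B3LYP-D3(BJ)/def2-SVP lie 7.8 kcal/mol apart; adding the median gives 12.8 kcal/mol and leaves 1.2 kcal/mol: within the allowance. This step belongs to the 175 steps counted.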